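Two new bonds have to be made in `F/[C:1](=[CH:4]\CCC[CH:9]=[CH2:3])[CH:7]=[CH2:5]>>F[C:1]1=[CH:7][CH2:5][CH2:3][C@@H:9]2CCC[C@@H:4]21`: C4-C9 and C5-C3. Three carbon-carbon double bonds go in and one comes out. C4-C1 drops to a single bond, C7-C5 drops to a single bond and C9-C3 drops to a single bond, while C1-C7 rises to a double bond. The fluorine stays on C1, which ends up on the new double bond. The three methylene groups between C4 and C9 stay in place, and the product carries a six-membered ring fused to a five-membered ring. As drawn, from left to right, this step is an intramolecular Diels-Alder reaction.

Anyone planning this step wants a barrier to work with, and a barrier always belongs to a level. The saddle point, where the ring fusion is cis, and the minima on both sides were optimised at B3LYP-D3(BJ)/def2-SVP in the gas phase. Every other level here is a single point on those geometries. How high is the barrier at each level? And how far does each single point sit from the geometry's own level?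

What follows is electronic energy at B3LYP-D3(BJ)/def2-SVP in the gas phase, with each barrier counted from the reactant at its lowest located minimum, wherever nothing else is named. The calculation gives a barrier of 22.9 kcal/mol at B3LYP-D3(BJ)/def2-SVP in the gas phase, in electronic energy, above the reactant at its lowest located minimum. The single points begin with a barrier of 28.5 kcal/mol at B3LYP/6-31G(d)//B3LYP-D3(BJ)/def2-SVP in the gas phase, in electronic energy, above the reactant at its lowest located minimum. The second of them comes to a barrier of 28.9 kcal/mol at B3LYP/def2-SVP//B3LYP-D3(BJ)/def2-SVP in the gas phase, in electronic energy, above the reactant at its lowest located minimum. The third brings a barrier of 25.6 kcal/mol at B3LYP-D3(BJ)/def2-TZVP//B3LYP-D3(BJ)/def2-SVP in the gas phase, in electronic energy, above the reactant at its lowest located minimum. Two other levels remain. One of them yields a barrier of 26.4 kcal/mol at M06-2X/6-311+G(d,p)//B3LYP-D3(BJ)/def2-SVP in the gas phase, in electronic energy, above the reactant at its lowest located minimum. The other yields a barrier of 22.4 kcal/mol at PBE0-D3(BJ)/def2-TZVP//B3LYP-D3(BJ)/def2-SVP in the gas phase, in electronic energy, above the reactant at its lowest located minimum.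

Now the whole step, from starting material to bicycle, in the same order of levels. The optimised minima give a -35.7 kcal/mol reaction energy at B3LYP-D3(BJ)/def2-SVP in the gas phase, in electronic energy, between the reactant and the product, each at its lowest located minimum. The first single point brings a -31.3 kcal/mol reaction energy at B3LYP/6-31G(d)//B3LYP-D3(BJ)/def2-SVP in the gas phase, in electronic energy, between the reactant and the product, each at its lowest located minimum. The second brings a -31.0 kcal/mol reaction energy at B3LYP/def2-SVP//B3LYP-D3(BJ)/def2-SVP in the gas phase, in electronic energy, between the reactant and the product, each at its lowest located minimum. The third brings a -29.9 kcal/mol reaction energy at B3LYP-D3(BJ)/def2-TZVP//B3LYP-D3(BJ)/def2-SVP in the gas phase, in electronic energy, between the reactant and the product, each at its lowest located minimum. The fourth comes to a -37.5 kcal/mol reaction energy at M06-2X/6-311+G(d,p)//B3LYP-D3(BJ)/def2-SVP in the gas phase, in electronic energy, between the reactant and the product, each at its lowest located minimum. The fifth comes to a -41.8 kcal/mol reaction energy at PBE0-D3(BJ)/def2-TZVP//B3LYP-D3(BJ)/def2-SVP in the gas phase, in electronic energy, between the reactant and the product, each at its lowest located minimum.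

That leaves the distance between each single point and the geometry's own level, barrier by barrier. To begin with, set against B3LYP-D3(BJ)/def2-SVP, B3LYP/6-31G(d)//B3LYP-D3(BJ)/def2-SVP raises the barrier, counted from the reactant at its lowest located minimum, by 5.6 kcal/mol; both barriers are in electronic energy in the gas phase. Next, set against B3LYP-D3(BJ)/def2-SVP, B3LYP/def2-SVP//B3LYP-D3(BJ)/def2-SVP raises the barrier, counted from the reactant at its lowest located minimum, by 6.0 kcal/mol; both barriers are in electronic energy in the gas phase. Third in line, set against B3LYP-D3(BJ)/def2-SVP, B3LYP-D3(BJ)/def2-TZVP//B3LYP-D3(BJ)/def2-SVP raises the barrier, counted from the reactant at its lowest located minimum, by 2.7 kcal/mol; both barriers are in electronic energy in the gas phase. Fourth, set against B3LYP-D3(BJ)/def2-SVP, M06-2X/6-311+G(d,p)//B3LYP-D3(BJ)/def2-SVP raises the barrier, counted from the reactant at its lowest located minimum, by 3.5 kcal/mol; both barriers are in electronic energy in the gas phase. Finally, set against B3LYP-D3(BJ)/def2-SVP, PBE0-D3(BJ)/def2-TZVP//B3LYP-D3(BJ)/def2-SVP moves the barrier, counted from the reactant at its lowest located minimum, by 0.5 kcal/mol: the two values count as about the same; both barriers are in electronic energy in the gas phase.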